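`C[C:3](C)=[S+:1][O-:8].CC[C:6]#[C:9]C`

Two methyl groups sit on C3 of `C[C:3](C)=[S+:1][O-:8]`, the carbon double-bonded to S1. S1 carries O8, and the drawing gives S1 a formal positive charge and O8 a formal negative one. The other molecule, `CC[C:6]#[C:9]C`, is an internal alkyne: its triple bond joins C6, which bears an ethyl group, to C9, which bears a methyl group. C3 and O8 are the two ends that must bond to the alkyne, and there are two ways of pairing them.

Path 2 is drawn as `C[C:3](C)=[S+:1][O-:8].CC[C:6]#[C:9]C>>CC[C:6]1=[C:9](C)[O:8][S:1][C:3]1(C)C`. C3-C6 forms there, and O8-C9 forms. Path 1 is drawn as `C[C:3](C)=[S+:1][O-:8].CC[C:6]#[C:9]C>>CC[C:6]1=[C:9](C)[C:3](C)(C)[S:1][O:8]1`, where C3-C9 forms and O8-C6 forms. Two bonds form on each path, and the atoms that change their bonds are the same. In each product C3-S1 drops to a single bond and C6-C9 is drawn double. What separates the two drawings is the place of the alkyl groups. In `CC[C:6]1=[C:9](C)[O:8][S:1][C:3]1(C)C` the ethyl-bearing C6 is bonded to C3 and the methyl-bearing C9 to O8, while in `CC[C:6]1=[C:9](C)[C:3](C)(C)[S:1][O:8]1` these pairings are swapped. Each product has a five-membered ring of S1, O8, C3 and the two alkyne carbons.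

The forecaster reasoned that a methyl and an ethyl group would be almost equal as weak donors. It reasoned that the frontier-orbital coefficients on C6 and C9 would then be almost alike and could not decide the matter. The bond at C3 should be the tighter of the two new bonds, with two methyl groups flanking that carbon. Path 2 would push the ethyl group toward those methyl groups, while path 1 would set it beside the small oxygen end. The forecaster expected that path 1 would have the lower barrier.

The level is ωB97M-V/def2-TZVP//B3LYP-D3(BJ)/def2-SVP in the gas phase and the energies are given in electronic energy, unless something else is named; a barrier is counted from the separated molecules. On the two barriers, the blind forecast that path 1 would have the lower barrier does not hold: the barrier in electronic energy above the separated molecules at ωB97M-V/def2-TZVP//B3LYP-D3(BJ)/def2-SVP in the gas phase on path 2, 25.0 kcal/mol, and that on path 1, 25.5 kcal/mol, are about the same.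

Now the saddle points, where on each path the reacting atoms form a ring of five atoms. The optimised transition state of path 2 has lengths of 2.25 Å for C3-C6 and 2.17 Å for O8-C9 at the transition state of path 2. The corresponding structure of path 1 has lengths of 2.27 Å for C3-C9 and 2.14 Å for O8-C6 at the transition state of path 1. Judged by length, the guess that the bond at C3 would be the tighter does not hold: on both paths it is longer than the bond at O8.

Set side by side, the barrier in electronic energy above the separated molecules at ωB97M-V/def2-TZVP//B3LYP-D3(BJ)/def2-SVP in the gas phase of path 1 and that of path 2 lie 0.5 kcal/mol apart, which counts as about the same. Path 2 and path 1 lie too close to name a winner.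

How far have the bonds come at these two structures? For this question, the bond orders are of Wiberg's kind, in the IAO basis, at B3LYP-D3(BJ)/def2-SVP. The transition state is early in both paths. Between the paths, the two paths are about the same in the mean share of their change in bond order that the two forming bonds have made and the synchronicity, all at the transition state.

The two products remain to be compared, each with its own arrangement of ethyl and methyl groups on the ring. For these two isomers, the reaction energy in electronic energy between the separate, relaxed molecules of the two sides at ωB97M-V/def2-TZVP//B3LYP-D3(BJ)/def2-SVP in the gas phase on path 2, -46.0 kcal/mol, and that on path 1, -46.5 kcal/mol, are about the same.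

One further pair of barriers remains to be set down: the barrier in electronic energy above the separated molecules at B3LYP-D3(BJ)/def2-SVP in the gas phase on path 2, 15.5 kcal/mol, and that on path 1, 15.8 kcal/mol, are about the same.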